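`CC[C:2]#[N+:8][CH2-:4].c1ccc([C:7]#[CH:9])nc1`

Notes to self: one swap. The group on C7 of the alkyne is 2-pyridyl in one reaction and isopropyl in the other, and everything else in the two reactions is identical.

The 2-pyridyl case as drawn: `CC[C:2]#[N+:8][CH2-:4].c1ccc([C:7]#[CH:9])nc1>>CC[C:2]1=[N:8][CH2:4][CH:9]=[C:7]1c1ccccn1`. The isopropyl case: `CC[C:2]#[N+:8][CH2-:4].CC(C)[C:7]#[CH:9]>>CC[C:2]1=[N:8][CH2:4][CH:9]=[C:7]1C(C)C`. Both use the same partner, `[CH2-:4][N+:8]#[C:2]CC`, with C2 and C4 each bonded to N8. Two bonds form, C2-C7 and C4-C9. The product `CC[C:2]1=[N:8][CH2:4][CH:9]=[C:7]1c1ccccn1` carries a five-membered ring, and the isopropyl product has the same ring. So the varied group stands directly on a reacting atom: C7 gains a bond, and the group stays on it in the ring. C9, the neighbouring alkyne carbon, keeps its hydrogen and gains a bond as well. Open questions: what does the swap do to the barrier, what happens at the two new bonds, and what happens to the charges on the reacting carbons?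

Energy convention for these notes: unless something else is named, barriers are counted from the separated molecules and given in electronic energy, in the gas phase, at ωB97M-V/def2-TZVP//B3LYP-D3(BJ)/def2-SVP. Now the swap itself: from the isopropyl member to the 2-pyridyl member the barrier in electronic energy above the separated molecules at ωB97M-V/def2-TZVP//B3LYP-D3(BJ)/def2-SVP in the gas phase goes down by 3.6 kcal/mol, from 8.2 kcal/mol to 4.6 kcal/mol. Same pair at the geometry level: the barrier in electronic energy above the separated molecules at B3LYP-D3(BJ)/def2-SVP in the gas phase for the isopropyl member, 5.8 kcal/mol, is higher than that for the 2-pyridyl member, 1.6 kcal/mol.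

On to the two transition states, with one convention for this part: charges are IAO charges and bond orders are Wiberg bond orders in the IAO basis, at B3LYP-D3(BJ)/def2-SVP. The transition state is early in both members. C2-C7 ends on the carbon holding the varied group, and C4-C9 ends on its neighbour. How far has each bond come, and what sits on C7 itself? The two members are about the same in the share of its change in bond order that C2-C7 has made, the share of its change in bond order that C4-C9 has made and the charge on C7, all at the transition state. For the isopropyl member taken alone, C4-C9 and C2-C7 are about equally far along at the transition state of the isopropyl member. Where does the step end? The reaction energy in electronic energy between the separate, relaxed molecules of the two sides at ωB97M-V/def2-TZVP//B3LYP-D3(BJ)/def2-SVP in the gas phase for the 2-pyridyl member, -98.9 kcal/mol, is lower than that for the isopropyl member, -95.9 kcal/mol.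

Now the charges, starting at C2, the partner's end of the bond to C7: the charge on C2 at the transition state of the isopropyl member, 0.03 e, is more negative than that at the transition state of the 2-pyridyl member, 0.07 e. At C4, the methylene end of the partner, the charge on C4 at the transition state of the 2-pyridyl member, -0.28 e, is more negative than that at the transition state of the isopropyl member, -0.24 e. Then C9, next door to the varied group: the charge on C9 at the transition state of the 2-pyridyl member, -0.23 e, is more positive than that at the transition state of the isopropyl member, -0.28 e. Does the charge on C9 go along with the barrier in this pair?

In this pair the lower barrier in electronic energy above the separated molecules at ωB97M-V/def2-TZVP//B3LYP-D3(BJ)/def2-SVP in the gas phase goes with the less negative charge on C9 at the transition state.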